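Shown the two structures, a forecaster would think first of a ring: the four carbons of the diene and the two atoms of the carbon-sulfur double bond should close a six-membered ring containing sulfur. The step as drawn is `C[C:8]([CH:6]=[CH2:3])=[CH2:9].C[CH:5]=[S:7]>>C[C:8]1=[CH:6][CH2:3][S:7][C@H:5](C)[CH2:9]1`. As drawn, from left to right, this step is a hetero-Diels-Alder reaction of a diene with a thiocarbonyl compound. Partner A is `[CH2:3]=[CH:6][C:8](=[CH2:9])C`, which bears C3, C6, C8 and C9, and partner B is `C[CH:5]=[S:7]`, which bears C5 and S7. Partner A carries its methyl group on C8, an inner carbon of the chain, and its two double bonds run from C8 to C9 and from C6 to C3. Partner B carries a methyl group on C5, the carbon of its double bond to S7. Two bonds form: C9-C5 joins one end of the chain to C5, and C3-S7 joins the other end of the chain to sulfur. C5-S7 drops to a single bond, C9-C8 and C6-C3 drop to single bonds, and C8-C6 rises to a double bond. The product is a six-membered ring of C3, S7, C5, C9, C8 and C6, with methyl groups on C5 and C8.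

The forecaster reasoned that the carbon-sulfur double bond was polarized, weakly held, long and soft. C5 was thought to be strongly electrophilic. The forecaster judged that the methyl group on C8 would raise the electron density of the diene, especially at the terminus C9. The forecaster expected C9-C5 to be the shorter of the two forming bonds at the transition state. The forecaster argued that the large sulfur atom and its long bond to carbon would keep C3-S7 the longer contact. The forecaster concluded that so reactive a double bond and so complementary a pair should give a low barrier for a cycloaddition. Both new bonds should still be long at the transition state and the diene should be little distorted, so the saddle point should lie early.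

The calculation locates a saddle point with a single imaginary frequency of 358i cm-1. Along the path the bonds change in one stage. C9-C5 makes up 82% of the stretching of the two forming bonds in the imaginary mode, while C3-S7 makes up 18% of the stretching of the two forming bonds in the imaginary mode. At the carbon-carbon contact the optimised structure has C9-C5 measuring 2.24 Å at the transition state. The forecast of 2.25 Å for C9-C5 is 0.01 Å longer than the calculated value and counts as a hit. On the sulfur side the same structure has C3-S7 measuring 2.62 Å. The forecast of 2.50 Å for C3-S7 is 0.12 Å shorter than the calculated value and counts as a hit. The finished ring has C9-C5 measuring 1.54 Å at the product end of the path and C3-S7 measuring 1.85 Å.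

The next question is how far the electrons have moved between these two ends of the path. Bond orders are Wiberg bond orders in the IAO basis and charges are IAO charges, at B3LYP-D3(BJ)/def2-SVP. The two new contacts show a C9-C5 bond order of 0.35 at the transition state and a C3-S7 bond order of 0.27. Along the chain of partner A the saddle point has a C8-C6 bond order of 1.27, a C9-C8 bond order of 1.51 and a C6-C3 bond order of 1.63. In partner B the saddle point has a C5-S7 bond order of 1.54. C9-C5 stands at 35% of its change in bond order, and C3-S7 stands at 27% of its change in bond order. The two forming bonds have made 31% of their change in bond order on average. The computed structure also carries a synchronicity of 0.87 at the transition state. The blind forecast that the transition state would be early holds: the saddle point is early.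

Energies come next. What follows is electronic energy with zero-point energy at PBE0-D3(BJ)/def2-TZVP on geometries from B3LYP-D3(BJ)/def2-SVP in the gas phase wherever nothing else is named, with each barrier counted from the separated molecules. In the frontier orbitals, partner A has the HOMO of partner A at -6.4 eV at B3LYP-D3(BJ)/def2-SVP and the LUMO of partner A at -0.7 eV at B3LYP-D3(BJ)/def2-SVP. Partner B has the HOMO of partner B at -6.0 eV at B3LYP-D3(BJ)/def2-SVP and the LUMO of partner B at -2.1 eV at B3LYP-D3(BJ)/def2-SVP. The gap from the HOMO of partner B to the LUMO of partner A at B3LYP-D3(BJ)/def2-SVP, 5.3 eV, is larger than the gap from the HOMO of partner A to the LUMO of partner B at B3LYP-D3(BJ)/def2-SVP, 4.3 eV. Bringing the two molecules into their saddle-point shapes has its price. The electronic distortion energy of partner B at B3LYP-D3(BJ)/def2-SVP in the gas phase, 6.8 kcal/mol, is smaller than that of partner A, 13.0 kcal/mol. Against this price stands an electronic interaction energy of -15.2 kcal/mol between the two distorted partners at the transition state at B3LYP-D3(BJ)/def2-SVP in the gas phase. The 13.0 kcal/mol of electronic energy to distort partner A, the 6.8 kcal/mol of electronic energy to distort partner B and the electronic interaction energy of -15.2 kcal/mol between them add up to the barrier of 4.6 kcal/mol in electronic energy above the separated molecules at B3LYP-D3(BJ)/def2-SVP in the gas phase. For the step as a whole the calculation gives a reaction energy of -43.3 kcal/mol in electronic energy with zero-point energy between the separate, relaxed molecules of the two sides at PBE0-D3(BJ)/def2-TZVP//B3LYP-D3(BJ)/def2-SVP in the gas phase. Now the height of the step: the computed path arrives at a 6.9 kcal/mol barrier in electronic energy with zero-point energy above the separated molecules at PBE0-D3(BJ)/def2-TZVP//B3LYP-D3(BJ)/def2-SVP in the gas phase. The blind forecast of 9.0 kcal/mol for the barrier in electronic energy with zero-point energy above the separated molecules at PBE0-D3(BJ)/def2-TZVP//B3LYP-D3(BJ)/def2-SVP in the gas phase lies 2.1 kcal/mol over the calculated value.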